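At the reactant end of the path, before any bond has started to change, the molecule is `C[C:9](=[O:6])[C@H:2]([SiH:5](C)C)C(F)(F)F`. What stands at the atoms that are going to react? The carbonyl carbon C9 bears a methyl group and is doubly bonded to O6. Its third neighbour is C2, which carries four different groups: a hydrogen, a trifluoromethyl group, the silicon atom Si5 and C9. Si5 in turn bears two methyl groups and a hydrogen. The silyl group therefore sits on carbon, and O6 has C9 as its one neighbour.

Where does the silicon atom end up? The step, with labels on the reacting atoms, is drawn as `C[C:9](=[O:6])[C@@H:2](C(F)(F)F)[SiH:5](C)C>>C/[C:9]([O:6][SiH:5](C)C)=[CH:2]/C(F)(F)F`. As drawn, from left to right, this step is a 1,3-shift of a silyl group from carbon to oxygen.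

Which bonds form and which break? Reading the two sides atom by atom, Si5-C2 breaks and Si5-O6 forms. This gives one bond lost and one bond made, both at the same silicon atom. The three atoms between the old and new positions of the silyl group are C2, C9 and O6, and the two bonds that join them change as well: C2-C9 rises to a double bond, and C9-O6 drops to a single bond.

What becomes of the groups on the carbon atoms? Each stays where it is. C2 keeps its hydrogen and its trifluoromethyl group, and with silicon gone it has three neighbours, so the stereocentre of the reactant is gone too. C9 keeps its methyl group. Si5 keeps its two methyl groups and its hydrogen.

What is the molecule at the other end of the path? It is `C/[C:9](=[CH:2]/C(F)(F)F)[O:6][SiH:5](C)C`, in which O6 has two neighbours, C9 and Si5. The trifluoromethyl group stands on one carbon of the carbon-carbon double bond, and the methyl group and the silyloxy group stand on the other. Nothing enters and nothing leaves in this step, so reactant and product are isomers.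

How far a bond has come means the share that it has made of its change in Wiberg bond order between the path's two ends; energies are electronic, at B3LYP-D3(BJ)/def2-SVP, in the gas phase, counted from the minimum at the reactant end of the path. The barrier comes to 33.2 kcal/mol, the reaction energy to -8.0 kcal/mol. At the saddle point Si5-O6 measures 1.97 Å (bond order 0.41) and Si5-C2 measures 2.35 Å (bond order 0.36). At the saddle point the two forming and breaking bonds have come 55% of their way on the mean; its class, 171 steps computed alike, has a median of 54%, with eight of ten from 52% to 55%: this step lies at the upper edge of that span, within a point of its end. These steps split at their median reaction energy, -7.8 kcal/mol: the more downhill half has its saddle points at a median of 53%, the other half at 55%: in this class the bonds have come less far at the saddle points of the more downhill steps; this step is of the more downhill half. Three classes computed alike, in the order of their median reaction energies, each with that median and with the median of how far the bonds have come at its saddle points: a 1,3-dipolar cycloaddition of a nitrile imine to a carbonyl group, 66 steps: -43.4 kcal/mol, 26%; a Diels-Alder reaction of a 2-pyrone with an alkene, 181 steps: -14.4 kcal/mol, 40%; this step's class, 171 steps: -7.8 kcal/mol, 54%. In this step's class the bonds have come within 2 points of the class's median in eight of ten or more of the steps: so much to allow for on a next step of the class; less far the more downhill that next step is. At the more reliable ωB97M-V/def2-TZVP the median reaction energy for the Diels-Alder reaction of a 2-pyrone with an alkene would be about -21 kcal/mol in place of -14.4 kcal/mol.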